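`CO[c:8]1o[cH:7][cH:4][cH:1]1.CCC(=O)/[CH:9]=[CH:3]\C`

The ring in which the bonds change has six atoms at the saddle point: C8, C1, C4 and C7 from one molecule, C9 and C3 from the other. The reaction as drawn is `CO[c:8]1o[cH:7][cH:4][cH:1]1.CCC(=O)/[CH:9]=[CH:3]\C>>CCC(=O)[C@H:9]1[C@:8]2(OC)O[C@@H:7]([CH:4]=[CH:1]2)[C@H:3]1C`. The step drawn here, read from left to right, is a Diels-Alder reaction.

Reading the drawing as a bench chemist does, C8 carries the methoxy group and is bonded to the ring oxygen, and C7 is the other carbon on that oxygen. C9 carries the propanoyl group and C3 the methyl group. C8-C9 and C7-C3 are the new bonds. C9-C3 drops to a single bond, C8-C1 and C4-C7 drop to single bonds, and C1-C4 rises to a double bond. The ring oxygen ends up as a bridge in the product. The saddle point is endo, with propanoyl as the reference group, and has the propanoyl carbonyl group s-cis to the reacting C9-C3 double bond.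

The saddle point and the minima on both sides were optimised at B3LYP-D3(BJ)/def2-SVP, and every other level here is a single point on those geometries. How high is the barrier, and how far does that number differ from one level to another? The setting, unless another is named: electronic energy, B3LYP-D3(BJ)/def2-SVP, the gas phase, with a barrier measured from the separated molecules.

Begin with the level that shares its basis set with the reference: with B3LYP-D3(BJ)/def2-SVP as the reference, B3LYP/def2-SVP//B3LYP-D3(BJ)/def2-SVP gives a barrier, counted from the separated molecules, that is 10.8 kcal/mol higher, in electronic energy in the gas phase. Two levels then share one functional and differ in basis set. For the first of the pair, with B3LYP-D3(BJ)/def2-SVP as the reference, M06-2X/6-31G(d)//B3LYP-D3(BJ)/def2-SVP gives a barrier, counted from the separated molecules, that is 1.9 kcal/mol higher, in electronic energy in the gas phase. For the second, with B3LYP-D3(BJ)/def2-SVP as the reference, M06-2X/def2-TZVP//B3LYP-D3(BJ)/def2-SVP gives a barrier, counted from the separated molecules, that is 5.4 kcal/mol higher, in electronic energy in the gas phase. The last level brings another functional and another basis set: with B3LYP-D3(BJ)/def2-SVP as the reference, ωB97X-D/6-311+G(d,p)//B3LYP-D3(BJ)/def2-SVP gives a barrier, counted from the separated molecules, that is 4.3 kcal/mol higher, in electronic energy in the gas phase.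

Now the barriers themselves, in the same order. The number that all four shifts start from is a barrier that comes to 10.5 kcal/mol above the separated molecules, in electronic energy at B3LYP-D3(BJ)/def2-SVP in the gas phase. The level with the shared basis set gives a barrier that comes to 21.3 kcal/mol above the separated molecules, in electronic energy at B3LYP/def2-SVP//B3LYP-D3(BJ)/def2-SVP in the gas phase. The first of the pair gives a barrier that comes to 12.4 kcal/mol above the separated molecules, in electronic energy at M06-2X/6-31G(d)//B3LYP-D3(BJ)/def2-SVP in the gas phase. The second of the pair gives a barrier that comes to 15.9 kcal/mol above the separated molecules, in electronic energy at M06-2X/def2-TZVP//B3LYP-D3(BJ)/def2-SVP in the gas phase. The last level gives a barrier that comes to 14.8 kcal/mol above the separated molecules, in electronic energy at ωB97X-D/6-311+G(d,p)//B3LYP-D3(BJ)/def2-SVP in the gas phase.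

A chemist also wants to know where the bridged product lies against the two starting molecules. The reference level has a reaction energy that comes to -11.1 kcal/mol between the separate, relaxed molecules of the two sides, in electronic energy at B3LYP-D3(BJ)/def2-SVP in the gas phase. The level with the shared basis set has a reaction energy that comes to -0.6 kcal/mol between the separate, relaxed molecules of the two sides, in electronic energy at B3LYP/def2-SVP//B3LYP-D3(BJ)/def2-SVP in the gas phase. The first of the pair has a reaction energy that comes to -17.8 kcal/mol between the separate, relaxed molecules of the two sides, in electronic energy at M06-2X/6-31G(d)//B3LYP-D3(BJ)/def2-SVP in the gas phase. The second of the pair has a reaction energy that comes to -11.9 kcal/mol between the separate, relaxed molecules of the two sides, in electronic energy at M06-2X/def2-TZVP//B3LYP-D3(BJ)/def2-SVP in the gas phase. The last level has a reaction energy that comes to -15.3 kcal/mol between the separate, relaxed molecules of the two sides, in electronic energy at ωB97X-D/6-311+G(d,p)//B3LYP-D3(BJ)/def2-SVP in the gas phase.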